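In `O=[C:8]1[CH2:6]/[C:2](=C\c2ccccn2)[O:7]1>>O=[C:8]=[O:7].C(c1ccccn1)=[C:2]=[CH2:6]` the bonds that have to break are C6-C8 and O7-C2, and no bond forms between atoms that were apart. As drawn, from left to right, this step is a loss of carbon dioxide from a 4-alkylidene beta-lactone to an allene. The reactant `O=[C:8]1[CH2:6]/[C:2](=C\c2ccccn2)[O:7]1` has a four-membered ring of C8, C6, C2 and O7. C8 is the carbonyl carbon of the lactone and carries an unlabelled oxygen by a double bond. O7 is the ring oxygen, bonded to C8 and to C2. C6 is a methylene carbon with two hydrogens. C2 bears no hydrogen; outside the ring it is doubly bonded to an unlabelled carbon that has one hydrogen and a pyridine ring, attached at the ring carbon next to the nitrogen. The ring splits into two pairs of atoms, C8 with O7 and C6 with C2. In the carbon dioxide `O=[C:8]=[O:7]`, C8-O7 rises to a double bond, and C8 is bonded to its two oxygens alone. In the allene `[CH2:6]=[C:2]=Cc1ccccn1`, C6-C2 rises to a double bond; C2 is the central carbon, with double bonds on both sides, C6 is the methylene end, and the carbon bearing the pyridine ring is the other end. A solvent model enters by single points alone, on the geometries optimised in the gas phase; every barrier here is an electronic energy at B3LYP-D3(BJ)/def2-SVP; the zero of every barrier is the reactant at its lowest located minimum. This step's barrier stands at 51.8 kcal/mol in the gas phase and at 48.0 kcal/mol in a conductor-like polarizable continuum model of acetonitrile; the shift with the change of medium is -3.8 kcal/mol. With 60 steps of this class counted, the same change of medium shifts the barrier by -2.1 kcal/mol in the median, and by -3.6 kcal/mol to -0.5 kcal/mol in eight of ten; this step, itself counted, lies below that span. Should a further step of the class come up, take 2.1 kcal/mol off its barrier in the gas phase to estimate the one in the conductor-like model of acetonitrile; the margin on that is 1.6 kcal/mol (so far does the span reach from its median); the margin is as wide as the shift scatters in the class and says nothing of a model's accuracy; the margin of this class is larger than half of its median shift (1.6 kcal/mol against 2.1 kcal/mol): in eight of ten counted steps the barrier shifts the same way, by -3.6 kcal/mol at one end and -0.5 kcal/mol at the other. This step's barrier by the rule is 51.8 kcal/mol less 2.1 kcal/mol, which is 49.7 kcal/mol; the barrier computed in the conductor-like model of acetonitrile is 48.0 kcal/mol; the two lie 1.7 kcal/mol apart, outside the margin; without the 2.1 kcal/mol of the rule the gap is 3.8 kcal/mol.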